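Bonds to track, by label, in `C[C:8]1(C)[CH2:3][C:7](=O)[N:6]1c1ccc(C#N)cc1>>C[C:8](C)=[CH2:3].N#Cc1ccc([N:6]=[C:7]=O)cc1`. The step drawn here, read from left to right, is a [2+2] cycloreversion of a beta-lactam to an alkene and an isocyanate. C3-C7 and C8-N6 are the two bonds that break. The left side is one molecule, the beta-lactam `C[C:8]1(C)[CH2:3][C:7](=O)[N:6]1c1ccc(C#N)cc1`, and its ring has four members. The right side is two molecules: the alkene `[CH2:3]=[C:8](C)C` and the isocyanate `N#Cc1ccc([N:6]=[C:7]=O)cc1`. Tracing the labels on the left: N6 is bonded to the carbonyl carbon C7, C7 to the methylene carbon C3, C3 to the quaternary carbon C8, and C8 back to N6. Note to self: the two breaking bonds sit opposite each other, which cuts the ring into the pair C3 and C8 and the pair N6 and C7. What's new on the right is a second bond between atoms already joined on the left: C3-C8 rises to a double bond, and N6-C7 rises to a double bond. No atom pair gets joined that wasn't joined already. Now the substituents, as drawn. C8 carries two methyl groups, making it the disubstituted end of the alkene. C3 carries two hydrogens and becomes the methylene end. C7 carries the carbonyl oxygen, and with C3 gone it is left with just two neighbours, the nitrogen and that oxygen. N6 carries a phenyl ring with a cyano group para to the nitrogen, and with C8 gone it too has just two neighbours, the ring carbon and C7. Throughout this class one molecule becomes two; geometries, harmonic frequencies and energies are all computed at B3LYP-D3(BJ)/def2-SVP in the gas phase; both reaction energies are taken between the separate, relaxed molecules of the two sides, the reactant side's energy being taken off the product side's; each species counts as an ideal gas at 1 atm, 298.15 K; what is called the entropy term is minus the temperature times the change of entropy: plus where entropy is lost, minus where it is gained. The correction of this step is -17.4 kcal/mol: its reaction energy is 21.8 kcal/mol in electronic energy and 4.4 kcal/mol in free energy. One molecule ends as two, so vibration has turned into free motion: the entropy term alone comes to -14.6 kcal/mol; zero-point energy and thermal enthalpy account for the other -2.8 kcal/mol of the correction. Over 8,900 computed steps of every class in which one molecule becomes two (up to 27 non-hydrogen atoms), the corrections have their median at -15.2 kcal/mol; -17.1 kcal/mol to -13.4 kcal/mol holds four in five; so the rule by the count of molecules reads, for a step of no known class: its electronic reaction energy less 15.2 kcal/mol, with 1.9 kcal/mol as the margin. That margin comes from the steps counted, most of which lose a small molecule, and does not hold for every class: many steps that split a molecule take off about 18 kcal/mol. In this class by itself 46 steps are counted: a median correction of -16.8 kcal/mol, with four in five from -17.9 kcal/mol to -16.2 kcal/mol; the step told here stands inside that range. On a further step of the class the estimate of the reaction energy in free energy is its electronic reaction energy less 16.8 kcal/mol, with a margin of 1.1 kcal/mol (how far that range reaches from its median: at least four in five of the counted steps stay within that margin); both margins are on the correction between the two kinds of energy, neither on the level's own error. For this step the estimate by the count of molecules is 6.6 kcal/mol, the computed value 4.4 kcal/mol: 2.2 kcal/mol away, outside the count's margin of 1.9 kcal/mol. The class's rule, worked likewise: 21.8 kcal/mol less 16.8 kcal/mol gives 5.0 kcal/mol, and that lies 0.6 kcal/mol from the computed 4.4 kcal/mol, inside the class's margin of 1.1 kcal/mol; here the class's rule comes nearer.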